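The bonds to be made and broken can be read from `C[N:4]([C:6](c1ccncc1)=[O:8])[SiH:3](C)C>>C/[N:4]=[C:6](\c1ccncc1)[O:8][SiH:3](C)C`: Si3-O8 forms and Si3-N4 breaks. As drawn, from left to right, this step is a 1,3-shift of a silyl group from nitrogen to oxygen.

What is the molecule on the left? It is an amide. N4 carries three partners: a methyl group, Si3 and the carbonyl carbon C6. C6 is double-bonded to O8 and also carries a pyridine ring, joined through the ring carbon opposite the ring nitrogen.

What is the molecule on the right? It is a silyl imidate, an isomer of the amide. N4 has two partners, the methyl group and C6, and the bond to C6 is double. O8 has two partners as well, C6 and Si3, each by a single bond. Neither side carries a formal charge.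

How do the bonds around C6 change? N4-C6 rises to a double bond and C6-O8 drops to a single bond.

What surrounds the silicon? Si3 bears one hydrogen and two methyl groups; its fourth partner is N4 on the left and O8 on the right.

The two levels differ in how the energy is computed, not in the structures: the geometries are those of B3LYP-D3(BJ)/def2-SVP; all energies are electronic energies in the gas phase; by reaction energy is meant the difference between the reactant and the product, each at its lowest located minimum. This step's reaction energy is 0.9 kcal/mol at M06-2X/def2-TZVP and 1.8 kcal/mol at ωB97M-V/def2-TZVP: the reaction energy shifts by +0.9 kcal/mol. For this class (198 counted steps), the median shift is +0.9 kcal/mol, with eight of ten between +0.5 kcal/mol and +1.4 kcal/mol; among those counted, this step lies inside that span. With a further step of this class in hand, the reaction energy at ωB97M-V/def2-TZVP is estimated as the one at M06-2X/def2-TZVP plus 0.9 kcal/mol, usually to within 0.5 kcal/mol (how far that span reaches from its median); such a margin covers the move from one level to the other and says nothing of the error left at the second. Worked on this step, 0.9 kcal/mol plus 0.9 kcal/mol makes 1.8 kcal/mol: the value at ωB97M-V/def2-TZVP, to the tenth.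

How often such an estimate holds was counted on some computed cases of the class; for further cases it may hold less often.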